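`C1CC1[C:8]#[N+:4][CH2-:7].CCC[C:2]#[N:5]`

A cyclopropyl ring sits on C8 of `C1CC1[C:8]#[N+:4][CH2-:7]`. C8 is joined by a triple bond to N4, which bears the formal positive charge, and N4 is joined by a single bond to the methylene carbon C7, which bears the formal negative charge. The other reactant, `CCC[C:2]#[N:5]`, has a propyl chain on C2, and C2 is joined by a triple bond to N5. C7 carries two hydrogens, and N5 has no further substituent. The whole step is drawn as `C1CC1[C:8]#[N+:4][CH2-:7].CCC[C:2]#[N:5]>>CCC[C:2]1=[N:5][CH2:7][N:4]=[C:8]1C1CC1`. The step drawn here, read from left to right, is a 1,3-dipolar cycloaddition of a nitrile ylide to a cyano group.

Two bonds form: C8-C2 joins the carbon bearing the cyclopropyl ring to the carbon bearing the propyl chain, and C7-N5 joins the methylene carbon to the nitrogen of the cyano group. The ring that closes runs through C2, N5, C7, N4 and C8, and back to C2. In `CCC[C:2]1=[N:5][CH2:7][N:4]=[C:8]1C1CC1`, the new ring has five members, two of them nitrogen atoms, with the cyclopropyl ring and the propyl chain on neighbouring ring carbons. C2-N5 and C8-N4, triple bonds on the left of the drawing, are double bonds on the right.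

The drawings leave two matters open: the height of the barrier and the place of the transition state on the path. Unless something else is named, barriers are counted from the complex of the two partners and given in electronic energy, in the gas phase, at B3LYP-D3(BJ)/def2-SVP. The bond orders are of Wiberg's kind, in the IAO basis.

The atoms to watch are the pair C8 and C2 and the pair C7 and N5. In the calculation, once 1% of the stretch of the path in which the bonds change lies behind, the electronic energy at B3LYP-D3(BJ)/def2-SVP in the gas phase has come to 8.5 kcal/mol above the complex of the two partners; C8-C2 measures 2.62 Å (bond order 0.07), C7-N5 measures 2.85 Å (0.04).

Where does the transition state lie? The transition state comes at 39% of the stretch of the path in which the bonds change. How high does the path climb there? The computed height is a 14.0 kcal/mol barrier above the complex of the two partners, in electronic energy at B3LYP-D3(BJ)/def2-SVP in the gas phase. Beside it stands a 15.4 kcal/mol barrier above the complex of the two partners, in electronic energy at ωB97M-V/def2-TZVP//B3LYP-D3(BJ)/def2-SVP in the gas phase.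

What lengths and bond orders do C8-C2 and C7-N5 have at the transition state? Once 39% of the stretch of the path in which the bonds change lies behind, the electronic energy at B3LYP-D3(BJ)/def2-SVP in the gas phase has come to 14.0 kcal/mol above the complex of the two partners; C8-C2 measures 2.22 Å (bond order 0.29), C7-N5 measures 2.42 Å (0.21). Is this transition state early or late? Early or late is judged here by the bond orders: on average the two forming bonds have come 24% of their way at the transition state (early under 40%, late over 60%), which makes it early; the place on the way, in per cent of the stretch, is a second measure. The path runs in one stage.

The bonds to look at next are again C8-C2 and C7-N5. Once 100% of the stretch of the path in which the bonds change lies behind, the electronic energy at B3LYP-D3(BJ)/def2-SVP in the gas phase has come to 41.4 kcal/mol below the complex of the two partners; C8-C2 measures 1.60 Å (bond order 0.97), C7-N5 measures 1.51 Å (0.98). From the point at 100% of that stretch the energy has 11.8 kcal/mol yet to fall to the minimum at the product end of the path. The step has a reaction energy of -53.2 kcal/mol between the minima at the two ends of the path, in electronic energy at B3LYP-D3(BJ)/def2-SVP in the gas phase.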